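Which bonds change in the reaction `c1ccc(C/[CH:5]=[S+:8]/[O-:4])cc1.CC(=O)[C:9]#[CH:6]>>CC(=O)[C:9]1=[CH:6][O:4][S:8][C@@H:5]1Cc1ccccc1`, and how high is its barrier?

C5-C9 forms and O4-C6 forms: these are the two new bonds. No bond breaks. C5-S8 drops to a single bond, and C9-C6 drops to a double bond.

The sulfine partner is a chain of three atoms, C5, S8 and O4. C5 carries one hydrogen and a benzyl group and is joined to S8 by a double bond. O4 is singly bonded to S8; as drawn, S8 bears the formal positive charge and O4 the formal negative one. The chain has two ends, C5 and O4. The other partner is a terminal alkyne. C6 carries a hydrogen, C9 carries the acetyl group, and a triple bond joins the two carbons.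

Each end of the chain bonds to one end of the triple bond. The labels say which pairing this is: C5 bonds to C9, the carbon with the acetyl group, and O4 bonds to C6, the carbon with the hydrogen. The atoms C9, C6, O4, S8 and C5 thus make up a five-membered ring in the product. Going round that ring, C9 and C6 share a double bond, C6 is bonded to O4, O4 to S8, S8 to C5 and C5 to C9. The acetyl group stands on C9 and the hydrogen on C6. C5 keeps its hydrogen and its benzyl group, and with S8 and C9 these make four different substituents, so C5 is a stereocentre. S8 and O4 carry no formal charge in the product as drawn.

At the saddle point of this step the reacting atoms form a ring of five atoms. The height of that saddle point is the question left.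

Energies are electronic, at B3LYP-D3(BJ)/def2-SVP; the barrier is counted from the complex of the two partners; each number in a solvent rests on single points at the gas-phase geometries and is set against the gas phase; 0.5 kcal/mol or less counts as about the same. The calculation gives this step a barrier of 13.7 kcal/mol in the gas phase. With the conductor-like model, acetonitrile raises the barrier by 0.7 kcal/mol; toluene raises it by 0.4 kcal/mol: the second counts as about the same as in the gas phase. With SMD, acetonitrile raises the barrier by 0.3 kcal/mol; toluene raises it by 0.1 kcal/mol: both count as about the same as in the gas phase. Which of the two continuum models is used, the conductor-like one or SMD, moves the barrier by no more than 0.5 kcal/mol for either solvent. The charges are IAO charges.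

The labelled atoms are, as drawn, C5 and S8 of the carbon-sulfur double bond, O4 on S8, and C9 and C6 of the triple bond; at them C5-C9 and O4-C6 form, C5-S8 drops to a single bond and C9-C6 drops to a double bond.

The labelled atoms bear 0.44 e less charge, whatever its sign, at the transition state than at the reactant end of the path. Of every 100 steps computed alike whose labelled atoms bear over 0.10 e less charge, signs aside, at the transition state, acetonitrile in the conductor-like model lowers the barrier in 31, leaves it about the same in 36 and raises it in 33: this step is one of the 33 with the higher barrier; in SMD acetonitrile leaves this step's barrier about the same. The def2-SVP basis is too small for the bonds of oxidised sulfur. With the geometries unchanged, a better level, ωB97M-V/def2-TZVP, gives this step a gas-phase barrier of 21.6 kcal/mol.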